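Notes to self: read the drawing first. In `CS/[CH:1]=[CH:4]/C` C1 carries the methylthio group, C4 carries a methyl group, and these two carbons are the ends of the alkene. In `[cH:8]1[cH:11][n:2][n:5][cH:3][n:10]1` the six-membered ring holds three nitrogens. C3 sits between N5 and N10, and C11 has N2 and C8 as neighbours. Each ring carbon bears a hydrogen and nothing else. The whole step as drawn: `[cH:8]1[cH:11][n:2][n:5][cH:3][n:10]1.CS/[CH:1]=[CH:4]/C>>CS[C@H:1]1[C@@H:11]2[CH:8]=[N:10][C@@H:3]([N:5]=[N:2]2)[C@@H:4]1C`. Two bonds form, C11-C1 and C3-C4. C1-C4 drops to a single bond, and N2-N5 and C8-N10 each rise to a double bond. In the bicyclic product, three bridges span C11 and C3: the two nitrogens N2 and N5, the pair C8 and N10, and the pair C1 and C4. As drawn, from left to right, this step is a Diels-Alder reaction of an azine with an alkene.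

The forecaster reasoned that the ring with its three nitrogens would be the electron-poor partner and the alkene the donor. It expected the thioether to ease the climb compared with a bare alkene. It reasoned that sulfur would be a weaker donor than oxygen and that the ring would bring no activating groups. The forecaster reasoned that two new sigma bonds for two lost pi bonds would normally pay well. It expected the ring's lost aromatic stabilisation and the azo-bridged bicyclic product to eat much of that gain.

Now the height of the climb. Unless something else is named, barriers are counted from the separated molecules and given in electronic energy, in the gas phase, at ωB97M-V/def2-TZVP//B3LYP-D3(BJ)/def2-SVP. The calculation gives a barrier of 22.3 kcal/mol above the separated molecules, in electronic energy at ωB97M-V/def2-TZVP//B3LYP-D3(BJ)/def2-SVP in the gas phase. The blind forecast of 23.0 kcal/mol for the barrier in electronic energy above the separated molecules at ωB97M-V/def2-TZVP//B3LYP-D3(BJ)/def2-SVP in the gas phase lies 0.7 kcal/mol over the calculated value and counts as a hit.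

Same structures, other levels next. Keeping the structures of the saddle point and of the minima on both sides as B3LYP-D3(BJ)/def2-SVP gave them, the barrier in electronic energy above the separated molecules in the gas phase is 17.8 kcal/mol at B3LYP-D3(BJ)/def2-SVP, 18.9 kcal/mol at M06-2X/6-311+G(d,p), 14.2 kcal/mol at PBE0-D3(BJ)/def2-SVP, 22.2 kcal/mol at ωB97X-D/6-311+G(d,p) and 22.3 kcal/mol at ωB97M-V/def2-TZVP. Taken against the level that made the geometries, from B3LYP-D3(BJ)/def2-SVP to M06-2X/6-311+G(d,p)//B3LYP-D3(BJ)/def2-SVP the barrier, counted from the separated molecules, rises by 1.1 kcal/mol; both barriers are in electronic energy in the gas phase. On the same comparison, from B3LYP-D3(BJ)/def2-SVP to PBE0-D3(BJ)/def2-SVP//B3LYP-D3(BJ)/def2-SVP the barrier, counted from the separated molecules, falls by 3.6 kcal/mol; both barriers are in electronic energy in the gas phase. Lastly, from B3LYP-D3(BJ)/def2-SVP to ωB97X-D/6-311+G(d,p)//B3LYP-D3(BJ)/def2-SVP the barrier, counted from the separated molecules, rises by 4.4 kcal/mol; both barriers are in electronic energy in the gas phase.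

Last question: where the step leads. The step has a -4.4 kcal/mol reaction energy between the minima at the two ends of the path, in electronic energy at B3LYP-D3(BJ)/def2-SVP in the gas phase. The path also carries a -10.5 kcal/mol reaction energy between the minima at the two ends of the path, in electronic energy at ωB97M-V/def2-TZVP//B3LYP-D3(BJ)/def2-SVP in the gas phase. The two sides come to a -16.7 kcal/mol reaction energy between the separate, relaxed molecules of the two sides, in electronic energy at ωB97M-V/def2-TZVP//B3LYP-D3(BJ)/def2-SVP in the gas phase. The blind forecast of -14.0 kcal/mol for the reaction energy in electronic energy between the separate, relaxed molecules of the two sides at ωB97M-V/def2-TZVP//B3LYP-D3(BJ)/def2-SVP in the gas phase lies 2.7 kcal/mol over the calculated value.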